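A: The bonds to make and break are read off `O=Cc1cc[c:1]([O:7]/[CH:9]=[N:5]/c2ccccc2)cc1>>O=Cc1cc[c:1]([N:5](c2ccccc2)[CH:9]=[O:7])cc1`. C1-N5 forms and C1-O7 breaks.

B: Where does C1 sit in the reactant?

A: C1 is the ring carbon that carries O7, and the aldehyde group stands para to it on the same ring.

B: And what lies at the far end of that oxygen?

A: O7 is joined to C9, C9 carries one hydrogen and a double bond to N5, and N5 carries a phenyl ring. The chain from C1 runs through O7 and C9 to N5.

B: So the ring with the aldehyde group passes from O7 to N5?

A: Yes. In the product N5 carries both rings, and C9, with its hydrogen, is still bonded to O7 and N5.

B: Those two atoms stay on C9, then. What happens to their bonds?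

A: O7-C9 rises to a double bond. C9-N5 drops to a single bond. The reactant is an imidate, and the product is a formamide with two aryl rings on its nitrogen.

B: Is C1 still a member of the same ring in the product?

A: Yes. That ring of six carbons stays whole, the aldehyde group stays para to C1, and C1 carries N5 in the place of O7.

B: Does the aldehyde group take part?

A: None of its bonds changes as drawn, and the phenyl ring on N5 keeps its place as well.

B: Does any atom enter or leave?

A: None. Reactant and product are isomers.

A: No structure was relaxed in a solvent: each number there rests on single points at the gas-phase geometries and is set against the gas phase; energies are electronic, at B3LYP-D3(BJ)/def2-SVP, the barrier counted from the minimum at the reactant end of the path; 0.5 kcal/mol or less counts as about the same. The calculation gives a barrier of 41.6 kcal/mol in the gas phase. In acetonitrile the conductor-like model lowers the barrier by 3.9 kcal/mol and SMD lowers it by 4.1 kcal/mol. In toluene the conductor-like model lowers the barrier by 2.1 kcal/mol and SMD lowers it by 2.0 kcal/mol. In the conductor-like model the barrier comes out 1.8 kcal/mol lower in acetonitrile than in toluene.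

A: The charges are IAO charges. The labelled atoms are C1, the ring carbon; O7, the oxygen on that carbon in the reactant; C9, the carbon with one hydrogen; and N5, the nitrogen with the phenyl ring; C1-N5 forms, C1-O7 breaks, O7-C9 rises to a double bond and C9-N5 drops to a single bond.

B: At the transition state the labelled atoms bear about as much charge, signs aside, as at the reactant end of the path. Of every 100 steps computed alike whose labelled atoms bear about as much charge, signs aside, at the transition state, acetonitrile in the conductor-like model lowers the barrier in 46, leaves it about the same in 36 and raises it in 18: this step is one of the 46 with the lower barrier; in SMD acetonitrile lowers this step's barrier.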